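Notes to self on this nitrile sulfide step: `Clc1ccc([C:5]#[N+:4][S-:9])cc1.C/[CH:6]=[CH:7]\C=O>>C[C@@H:6]1[S:9][N:4]=[C:5](c2ccc(Cl)cc2)[C@@H:7]1C=O`. Start with what hangs on each reacting atom. C5 carries the para-chlorophenyl ring and is joined to N4 by a triple bond. N4 bears a formal plus charge and is bonded to S9, which bears a formal minus charge and has no other neighbour. So the nitrile sulfide offers a chain of three atoms, C5, N4 and S9, with the aryl group on the carbon terminus and a lone sulfur on the other terminus.

The partner is a small unsaturated aldehyde. C6 carries a methyl group, C7 carries the formyl group, and each also has one hydrogen. The double bond between them is drawn with methyl and formyl cis.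

Which terminus of the chain goes to which alkene carbon? The product settles that as drawn: S9 is bonded to C6, the carbon with the methyl group, and C5 is bonded to C7, the carbon with the formyl group. So two bonds form, C5-C7 and S9-C6, and they close a five-membered ring of C5, N4, S9, C6 and C7. C5-N4 is a triple bond in the reactant as drawn and a double bond in the ring. C7-C6 drops to a single bond. No bond breaks, and S9 stays on N4. The formal charges on N4 and S9 are gone in the product. C5 keeps its aryl ring, and the chlorine stands untouched on that ring. C6 and C7 are stereocentres in the product, with the methyl group on C6 and the formyl group on C7, both outside the new ring.

Energies are electronic, at B3LYP-D3(BJ)/def2-SVP; the barrier is counted from the complex of the two partners; each number in a solvent rests on single points at the gas-phase geometries and is set against the gas phase; 0.5 kcal/mol or less counts as about the same. The calculation gives a barrier of 12.5 kcal/mol in the gas phase for this step. For acetonitrile, the conductor-like model raises the barrier by 0.7 kcal/mol; SMD raises it by 0.8 kcal/mol. For toluene, the conductor-like model raises the barrier by 0.4 kcal/mol; SMD raises it by 0.7 kcal/mol: the first counts as about the same as in the gas phase. Acetonitrile and toluene leave the barrier about where the other does, 0.3 kcal/mol apart, both in the conductor-like model. The charges are IAO charges. The labelled atoms are, as drawn, C5, N4 and S9 of the nitrile sulfide and C6 and C7 of the aldehyde; C5-C7 and S9-C6 form at them, C5-N4 goes from a triple to a double bond, and C7-C6 drops to a single bond. The labelled atoms bear 0.16 e more charge, whatever its sign, at the transition state than at the reactant end of the path. Take 100 steps computed alike whose labelled atoms bear over 0.10 e more charge, signs aside, at the transition state: acetonitrile in the conductor-like model lowers the barrier in 64 of them, leaves it about the same in 20 and raises it in 16; this step is among the 16 with the higher barrier; in SMD acetonitrile raises this step's barrier.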